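`C/[C:6](O)=[C:1](/N)N[C:8](N)=[O:3]>>C[C:6]1(O)[O:3][C:8]2(N)N[C:1]21N` As drawn, an enol carrying a methyl and a hydroxyl group on one alkene carbon and an amino group on the other is joined through nitrogen to a urea carbonyl; C8-C1 and C6-O3 form, closing a fused pair of rings. Of the two new bonds, has the one from the carbonyl oxygen to the hydroxyl-bearing alkene carbon or the one from the carbonyl carbon to the amino-bearing alkene carbon come furthest at the transition state?

Reactant end of the path, transition state, product end: in that order, the Wiberg orders (IAO basis, at B3LYP-D3(BJ)/def2-SVP) of the bonds that change: C8-C1 0.00, 0.41, 0.89; C6-O3 0.01, 0.78, 0.89; C1-C6 1.66, 0.96, 0.90; C8-O3 1.65, 1.03, 0.91. In the ring of four reacting atoms at the transition state, of the bonds that form or break, C6-O3, which forms, has come furthest at the transition state, 88% of its change in bond order, and C8-C1, which forms, least, 46%. The synchronicity at the transition state is 0.69: it is counted only over the bonds that form or break (C8-C1 and C6-O3), not over those that only change their order, and 1 would mean that all of them have gone through the same share of their change in bond order.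

Again reactant end, transition state, product end of the path: the labelled atoms' IAO charges, at B3LYP-D3(BJ)/def2-SVP, in e: C1 0.13, -0.15, 0.12; C6 0.15, 0.39, 0.39; O3 -0.53, -0.43, -0.44; C8 0.49, 0.48, 0.39. C1 is the alkene carbon that bears the amino group and the nitrogen bridge to the urea unit, and C1 is more negative at the transition state than at either end of the path: by 0.28 e than at the reactant end, by 0.27 e than at the product end. C6 is its neighbour across the drawn double bond, the carbon with the methyl and hydroxyl groups, and the largest shift toward positive charge among the labelled atoms on the way to the transition state is C6's: 0.24 e. The Wiberg orders of an atom's own changing bonds, summed at the reactant end of the path, then at the transition state, then at the product end: C1 (C8-C1 and C1-C6): 1.66, 1.37, 1.79, with its lowest value at the transition state; C6 (C6-O3 and C1-C6): 1.67, 1.74, 1.79, with a value at the transition state that is neither its lowest nor its highest by as much as 0.10. Of every 100 labelled atoms, in the steps computed for this set as this one was, that have two or more changing bonds and are more negative at the transition state than at either end of the path, the sum of these bonds' orders is lowest at the transition state, by 0.10 or more against both ends, in 95, neither lowest nor highest by that much in 5, and highest in 0; C1 is one of the 95 with the lowest sum at the transition state.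

For the closure of the oxygen-containing four-membered ring and the nitrogen-containing three-membered ring of `CC1(O)OC2(N)NC12N` in the same step, the calculation finds a barrier of 77.1 kcal/mol in electronic energy above the minimum at the reactant end of the path at ωB97M-V/def2-TZVP//B3LYP-D3(BJ)/def2-SVP in the gas phase.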